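How evenly do the two new bonds share the work at the transition state of this step? The reaction as drawn is `C[CH:2]=[N+:6]=[N-:1].COC(OC)/[CH:3]=[CH:8]/C>>COC(OC)[C@@H:3]1[C@@H:2](C)[N:6]=[N:1][C@H:8]1C`. As drawn, from left to right, this step is a 1,3-dipolar cycloaddition of a diazo compound to an alkene. In the calculation, partner A is `C[CH:2]=[N+:6]=[N-:1]`, which bears N1, C2 and N6, and partner B is `C/[CH:8]=[CH:3]/C(OC)OC`, which bears C3 and C8.

Two bonds must form, C2-C3 and N1-C8, and they close a ring of five atoms that holds C2, C3, C8, N1 and N6. C2-N6 drops to a single bond, and C3-C8 drops to a single bond. The substituents can be read from the drawing: C2 carries a methyl group and a hydrogen, C8 carries a methyl group, and C3 carries a carbon with two methoxy groups. Two questions stay open. Which partner hands over charge as they meet, and what does each pay to reach the shape it takes at the saddle point?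

To follow the bonds and the charge, one convention is needed: charges are IAO charges and bond orders are Wiberg bond orders in the IAO basis, at B3LYP-D3(BJ)/def2-SVP. The saddle point, with a single imaginary frequency of 426i cm-1, has C2-C3 at 2.25 Å and N1-C8 at 2.31 Å at the transition state. The same two bonds end as C2-C3 measuring 1.54 Å at the product end of the path and N1-C8 measuring 1.49 Å. How much bonding is present at the saddle point? The new links carry a C2-C3 bond order of 0.32 at the transition state and an N1-C8 bond order of 0.28, while the drawn multiple bonds of the two partners keep a C2-N6 bond order of 1.30 and a C3-C8 bond order of 1.57. C2-C3 and N1-C8 are about equally far along at the transition state. On average the two forming bonds stand at 31% of their change in bond order at the transition state, and this is an early transition state. Along the path the bonds change in one stage.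

Now the direction of charge flow. Partner A has given up 0.09 e of charge at the transition state, and partner B has taken up 0.09 e of charge at the transition state. On partner A, the path starts from a charge of -0.23 e on C2 at the reactant end of the path and arrives at a charge of -0.11 e on C2 at the transition state. Do the frontier orbitals single out one direction? The gap from the HOMO of partner A to the LUMO of partner B at B3LYP-D3(BJ)/def2-SVP, 5.9 eV, and the gap from the HOMO of partner B to the LUMO of partner A at B3LYP-D3(BJ)/def2-SVP, 5.7 eV, are about the same.

What remains is the energy. Unless something else is named, an energy here is an electronic energy at PBE0-D3(BJ)/def2-SVP on geometries from B3LYP-D3(BJ)/def2-SVP in the gas phase and a barrier is counted from the complex of the two partners. The climb to the saddle point appears in the calculation as a barrier that comes to 13.8 kcal/mol in electronic energy above the complex of the two partners at PBE0-D3(BJ)/def2-SVP//B3LYP-D3(BJ)/def2-SVP in the gas phase. What does bending each partner into shape cost? The electronic distortion energy of partner B at B3LYP-D3(BJ)/def2-SVP in the gas phase, 6.8 kcal/mol, is smaller than that of partner A, 17.7 kcal/mol. The 17.7 kcal/mol of electronic energy to distort partner A, the 6.8 kcal/mol of electronic energy to distort partner B and the electronic interaction energy of -16.7 kcal/mol between them add up to the barrier of 7.8 kcal/mol in electronic energy above the separated molecules at B3LYP-D3(BJ)/def2-SVP in the gas phase. Where does the step end? The ring product lies at the close of the path, with a reaction energy of -41.0 kcal/mol in electronic energy between the minima at the two ends of the path at PBE0-D3(BJ)/def2-SVP//B3LYP-D3(BJ)/def2-SVP in the gas phase.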